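Two bonds have to be made in `O=[C:2]=[C:4](c1ccco1)c1ccco1.CO[C:1]#[CH:5]>>CO[C:1]1=[CH:5][C:4](c2ccco2)(c2ccco2)[C:2]1=O`: C4-C5 and C2-C1. Nothing is drawn as broken outright. C4-C2 drops to a single bond, and C1-C5 is drawn triple on the left and double on the right. As drawn, from left to right, this step is a [2+2] cycloaddition of a ketene with an alkyne to a cyclobutenone.

Look at what each atom carries. C4 holds the two furan rings, and C2 holds the oxygen. C1 holds the methoxy group, and C5 holds the hydrogen. In the drawn product, C1, C5, C4 and C2 make a ring of four carbons, with both furan rings untouched on C4. That atom ends up with four carbon neighbours: C2, C5 and one carbon from each furan ring.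

For anyone who wants this ring, the plain questions are these. How high is the barrier? How far does that number differ from one level to another? And what separates the two sides of the reaction?

The saddle point and the minima on both sides were optimised at B3LYP-D3(BJ)/def2-SVP, and the four other levels here are single points on those geometries. Unless the sentence names something else, read every energy as electronic energy at B3LYP-D3(BJ)/def2-SVP in the gas phase and every barrier as measured from the separated molecules.

Two of the other levels share one basis set, and they come first. With B3LYP-D3(BJ)/def2-SVP as the reference, B3LYP/6-31G(d)//B3LYP-D3(BJ)/def2-SVP gives a barrier, counted from the separated molecules, that is 5.9 kcal/mol higher, in electronic energy in the gas phase. With B3LYP-D3(BJ)/def2-SVP as the reference, M06-2X/6-31G(d)//B3LYP-D3(BJ)/def2-SVP gives a barrier, counted from the separated molecules, that is 4.0 kcal/mol higher, in electronic energy in the gas phase. The next level keeps the basis set of the geometry's own level. With B3LYP-D3(BJ)/def2-SVP as the reference, PBE0-D3(BJ)/def2-SVP//B3LYP-D3(BJ)/def2-SVP gives a barrier, counted from the separated molecules, that is 2.1 kcal/mol lower, in electronic energy in the gas phase. The last level has a basis set of its own. With B3LYP-D3(BJ)/def2-SVP as the reference, ωB97X-D/6-311+G(d,p)//B3LYP-D3(BJ)/def2-SVP gives a barrier, counted from the separated molecules, that is 6.8 kcal/mol higher, in electronic energy in the gas phase.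

Now the barriers themselves, with the geometry's own level in front and the others in the same order. Keeping the structures of the saddle point and of the minima on both sides as B3LYP-D3(BJ)/def2-SVP gave them, the barrier in electronic energy above the separated molecules in the gas phase is 13.8 kcal/mol at B3LYP-D3(BJ)/def2-SVP, 19.7 kcal/mol at B3LYP/6-31G(d), 17.8 kcal/mol at M06-2X/6-31G(d), 11.7 kcal/mol at PBE0-D3(BJ)/def2-SVP and 20.6 kcal/mol at ωB97X-D/6-311+G(d,p).

That leaves the other end of the step, the finished ring set against the two starting molecules. For the whole change from `O=C=C(c1ccco1)c1ccco1` and `C#COC` to `COC1=CC(c2ccco2)(c2ccco2)C1=O`, the calculation gives a reaction energy that comes to -50.1 kcal/mol in electronic energy between the separate, relaxed molecules of the two sides at B3LYP-D3(BJ)/def2-SVP in the gas phase. Beside it stands a reaction energy that comes to -46.2 kcal/mol in electronic energy between the separate, relaxed molecules of the two sides at B3LYP/6-31G(d)//B3LYP-D3(BJ)/def2-SVP in the gas phase. Then comes a reaction energy that comes to -52.2 kcal/mol in electronic energy between the separate, relaxed molecules of the two sides at M06-2X/6-31G(d)//B3LYP-D3(BJ)/def2-SVP in the gas phase. The third of the other levels brings a reaction energy that comes to -59.3 kcal/mol in electronic energy between the separate, relaxed molecules of the two sides at PBE0-D3(BJ)/def2-SVP//B3LYP-D3(BJ)/def2-SVP in the gas phase. The account of the ring closes with a reaction energy that comes to -51.9 kcal/mol in electronic energy between the separate, relaxed molecules of the two sides at ωB97X-D/6-311+G(d,p)//B3LYP-D3(BJ)/def2-SVP in the gas phase.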